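The cyclobutyl member: `CC(C)[C@@H:5](C1CCC1)[C:8](=O)[N:3]=[N+:9]=[N-:2]>>CC(C)[C@@H:5](C1CCC1)[N:3]=[C:8]=O.[N:9]#[N:2]`. The methoxymethyl member: `COC[C@@H:5](C(C)C)[C:8](=O)[N:3]=[N+:9]=[N-:2]>>COC[C@@H:5](C(C)C)[N:3]=[C:8]=O.[N:9]#[N:2]`. Each of the two reactions drawn here, read from left to right, is a Curtius rearrangement.

The single change between the two structures is the group on C5: a cyclobutyl group in the cyclobutyl member, a methoxymethyl group in the methoxymethyl member. The cyclobutyl group is a saturated ring of four carbon atoms. The methoxymethyl group is an open chain of a methylene carbon, an ether oxygen and a methyl carbon. Everything else is common to both reactants. Each is an acyl azide: C5 carries one hydrogen, an isopropyl group and the carbonyl carbon C8, and C8 carries the oxygen and the azide chain N3, N9, N2. In both reactions the new bond C5-N3 forms, while C5-C8 and N3-N9 break. C8-N3 rises to a double bond. N9-N2 is drawn double in the reactant and triple in the product. The changed group therefore stands directly on an atom that gains one bond and loses one, and none of its own bonds forms or breaks. The products are an isocyanate, in which N3 joins C5 and is doubly bonded to C8, and dinitrogen, made of N9 and N2.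

Both media use one set of geometries, optimised in the gas phase; for either member a barrier is the height above the reactant at its lowest located minimum; two barriers that lie 1.0 kcal/mol or less apart count as too close to call; the barriers are given in electronic energy, all of them at B3LYP-D3(BJ)/def2-SVP. The cyclobutyl member comes to a barrier of 33.7 kcal/mol in the gas phase, the methoxymethyl member to one of 35.1 kcal/mol, a gap of 1.4 kcal/mol with the cyclobutyl member as the lower. In a conductor-like polarizable continuum model of toluene one finds a barrier of 32.9 kcal/mol for the cyclobutyl member and of 34.5 kcal/mol for the methoxymethyl member, a gap of 1.6 kcal/mol with the cyclobutyl member as the lower. The change from the gas phase to the conductor-like model of toluene moves the cyclobutyl member's barrier by -0.8 kcal/mol and the methoxymethyl member's by -0.6 kcal/mol; with its sign, as the methoxymethyl member's barrier less the cyclobutyl member's, the gap reads +1.4 kcal/mol and then +1.6 kcal/mol: a move of 0.2 kcal/mol. Over 238 counted pairs, made of 183 reactions of this class, the same change of medium moves a barrier by 0.8 kcal/mol in the median and a pair's gap by 0.1 kcal/mol, sizes without sign; eight of ten gaps move by 0.3 kcal/mol or less; of the 100 pairs with a called gap in the gas phase the order is the same in the conductor-like model of toluene for 91, the other way round for none and too close to call for 9; the class's count takes in this pair too. For a further pair of this class, take the gap in the gas phase as the estimate of the gap in the conductor-like model of toluene, usually to within 0.3 kcal/mol; a barrier by itself moves by 0.8 kcal/mol in the median, at least twice as far as a gap (0.1 kcal/mol); these numbers leave aside how near the continuum model comes to the truth. This pair's own move of the gap, 0.2 kcal/mol, lies within the 0.3 kcal/mol that covers eight cases of ten; the order of the two holds, with the cyclobutyl member the lower in the gas phase as in the conductor-like model of toluene.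

How often such an estimate holds was counted on some computed cases of the class; for further cases it may hold less often.

On the same geometries the more reliable ωB97M-V/def2-TZVP gives gas-phase barriers of 25.6 kcal/mol for the cyclobutyl member and 27.8 kcal/mol for the methoxymethyl member.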